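The reactant `C[C:3](=O)[CH:8]1[N:7]=[C:9]1C` is a three-membered ring made of C8, N7 and C9. C8 carries a hydrogen and the acetyl group, whose carbonyl carbon is C3. C9 carries a methyl group and is drawn with a double bond to N7. In the product `C[C:3](=O)[N:7]1[C:9](C)=[CH:8]1` the same three atoms still make the ring, but the acetyl group now sits on N7.

Which bonds have to change for that? C3-N7 forms and C8-C3 breaks. Inside the ring, C9-N7 drops to a single bond and C8-C9 rises to a double bond. C3, C8 and N7 are the three reacting atoms that make a ring at the transition state.

What would one expect from the drawings alone? The forecaster reasoned that C3 has to bridge two neighbouring ring atoms, so that the shift should pass through a single transition state with no intermediate. It reasoned that the nitrogen lone pair would attack the carbonyl carbon while the carbonyl oxygen could take up electron density. The new bond to nitrogen was therefore expected to change before the old carbon-carbon bond, which the forecaster judged to have no special leaving ability. The forecaster thought that the product ring would be an unfavourable one and should lie above the reactant in energy. The transition state should then look like the product. The forecaster argued that cleaving a carbon-carbon bond in a bridged arrangement should be costly, and its guess for the barrier was set accordingly.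

Two conventions are needed for the walk along the path. For the energies, unless something else is named, an energy here is an electronic energy at B3LYP-D3(BJ)/def2-SVP in the gas phase, and a barrier is counted from the minimum at the reactant end of the path. For the bonds, by bond order is meant the Wiberg bond order in the IAO basis, by charge the IAO charge.

Where do C3 and its two partners stand on the way up? The calculation gives a point on the reactant side of the summit: at 26% of the stretch of the path in which the bonds change the electronic energy at B3LYP-D3(BJ)/def2-SVP in the gas phase is 49.4 kcal/mol above the minimum at the reactant end of the path, with C3-N7 at 1.79 Å (bond order 0.40), C8-C3 at 1.58 Å (0.86).

The next thing to look at is the top itself. For the acetyl shift the calculation gives a barrier of 57.9 kcal/mol in electronic energy above the minimum at the reactant end of the path at B3LYP-D3(BJ)/def2-SVP in the gas phase. A second level on the same geometry gives a barrier of 57.9 kcal/mol in electronic energy above the minimum at the reactant end of the path at ωB97M-V/def2-TZVP//B3LYP-D3(BJ)/def2-SVP in the gas phase. On the height: the blind forecast of 45.0 kcal/mol for the barrier in electronic energy above the minimum at the reactant end of the path at B3LYP-D3(BJ)/def2-SVP in the gas phase came out 12.9 kcal/mol too low.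

Where on the path does that summit sit? In the calculation the transition state lies at 50% of the stretch of the path in which the bonds change. On its position: the blind forecast that the transition state would be late holds: judged by how far the bond changes have come, the transition state is late.

What remains of the old bond at the product end of the stretch, and what is the energy there? The calculation shows that at 99% of the stretch of the path in which the bonds change the electronic energy at B3LYP-D3(BJ)/def2-SVP in the gas phase is 53.8 kcal/mol above the minimum at the reactant end of the path, with C3-N7 at 1.42 Å (bond order 1.03), C8-C3 at 2.49 Å (0.08).

Does the path pause anywhere between the two ends? On its shape: the blind forecast that the path would run in one stage holds: the path runs in one stage.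

The remaining question concerns the two bonds at the carbonyl carbon. The calculation finds that C3-N7 reaches half of its change at 33% of the stretch of the path in which the bonds change, and that C8-C3 reaches half of its change at 45% of that stretch. On the sequence: the blind forecast that C3-N7 would change before C8-C3 along the path has the numbers leaning in its favour: they put C3-N7 ahead, though not by enough on every measure for a firm call.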